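Start with what sits on the reacting atoms, and you have one open chain that carries a hydroxyl group, a vinyl group and a formate ester: `C=[CH:2][CH:1](C(C)O[CH:8]=[O:3])[OH:6]>>C=[CH:2][CH:8](OC(C)[CH:1]=[O:6])[OH:3]`. A class here gathers steps in which the same bonds change; in this step a carbon-carbon bond forms, a hydrogen-oxygen bond forms, a carbon-carbon bond breaks, a hydrogen-oxygen bond breaks, a carbon-oxygen single bond becomes a double bond and a carbon-oxygen double bond becomes a single bond; its fellow members are steps that start from one molecule, from two public data sets, recomputed here. Of a structure only the changing bonds, and which of them have an atom in common, decide on membership; 10 non-hydrogen atoms is the largest member's size. Which atoms carry what in the reactant? C1 bears the hydroxyl oxygen O6, with H6 on it, along with a hydrogen and the vinyl group, joined through its inner carbon C2. Its fourth neighbour is the carbon with the methyl group, and that carbon holds the ester oxygen. C8 is the formate carbon: it bears one hydrogen, the ester oxygen and the carbonyl oxygen O3. What has to change? C1-C2 breaks and C8-C2 forms. O6-H6 breaks and O3-H6 forms. C1-O6 rises to a double bond and C8-O3 drops to a single bond. At the saddle point the reacting atoms form a ring of six atoms. And what is new in the product, `C=[CH:2][CH:8]([OH:3])OC(C)[CH:1]=[O:6]`? C1 is now an aldehyde carbon with O6 as its carbonyl oxygen, and C8 carries the vinyl group and a hydroxyl group beside the ether oxygen. Barriers from the minimum at the reactant end of the path, in electronic energy, in the gas phase, on geometries optimised at B3LYP-D3(BJ)/def2-SVP. Between B3LYP/def2-SVP and B3LYP-D3(BJ)/def2-SVP this step's barrier moves by -0.1 kcal/mol: from 62.3 kcal/mol to 62.2 kcal/mol. The class's own record, 178 steps computed alike: a median move of -0.9 kcal/mol, eight of ten from -1.9 kcal/mol to 0.0 kcal/mol: this step lies inside that span. The class moves by -0.9 kcal/mol in the median, by less than its allowance; on a single step the median may help or not; for a next step computed alike expect the barrier at B3LYP-D3(BJ)/def2-SVP within 1.0 kcal/mol of its barrier at B3LYP/def2-SVP plus the class's median: in the class itself that held for eight of ten or more of the steps. Taken as it is, this step's barrier at B3LYP/def2-SVP misses the one at B3LYP-D3(BJ)/def2-SVP by 0.1 kcal/mol; once the median is added the distance is 0.8 kcal/mol (the sum: 61.4 kcal/mol): within the allowance; for this one step adding the median widens the miss. This step belongs to the 178 steps counted.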